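`O=[C:9](NO)[C:3]1([S:1](c2ccc(cc2)OC)(=O)=O)[CH2:4][CH2:6][N:7]([CH2:5][CH2:8]1)[C:10](C)=[CH2:2]`

The ring C5-C8-C3-C4-C6-N7 is the part that moves, and you asked what it takes to set it going. Here is the whole molecule: `O=[C:9](NO)[C:3]1([S:1](c2ccc(cc2)OC)(=O)=O)[CH2:4][CH2:6][N:7]([CH2:5][CH2:8]1)[C:10](C)=[CH2:2]`. The step is a piperidine ring moving out of its chair. Read the ring first. C3 and N7 sit opposite each other, with C4 and C8 flanking C3, and C5 and C6 flanking N7. C3 carries no hydrogen. It holds S1, the sulfur of a sulfonyl group bonded to a benzene ring with a methoxy group, and C9, the carbonyl carbon of a hydroxamic acid. N7 holds C10, an alkene carbon bearing a methyl group and the terminal methylene C2. The source of both energies and geometries is a neural network potential named OrbMol v2. The drawing leaves several things open. Which way do S1 and C9 point at the start? What shape does the ring reach? How far does it pucker? Does N7 stay pyramidal, and how does the alkene unit sit on it? What does the trip cost in each direction? Take the shapes first. The chair is the one in which C9 on C3 is equatorial and S1 on C3 is axial. Whether this chair is the lower of the two was not computed. From the chair the ring moves to a twist-boat. The total pucker of the ring moves from 0.53 Å through 0.56 Å at the saddle point to 0.76 Å. The angle sum at N7 reads 345° at the transition state, against about 345° in the chair and about 355° in the twist-boat. At the saddle point the tilt about C10-N7, counted from flat, comes to about 45°. The potential imitates ωB97M-V in def2-TZVPD. With the shapes in hand, turn to the energies. Energies are gas-phase electronic energy, measured from the starting form. Leaving the chair, the ring makes a climb of 8.9 kcal/mol to the saddle point. The barrier is that of a single starting conformer. The second minimum sits 2.3 kcal/mol above the first. The twist-boat then holds the ring behind a return barrier of 6.6 kcal/mol. This is the first leg of a ring inversion; the way on to the other chair was not computed.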